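Start with the reactant, `[CH:1]#[C:9][CH2:3][N@+:2](C)([O-:8])c1cc(F)cc(F)c1`. N2 carries a formal positive charge and four groups: O8 with a formal negative charge, a methyl group, a phenyl ring bearing two fluorine atoms, and the methylene carbon C3. C3 is attached to the alkyne carbon C9, and C9 is triple-bonded to the terminal carbon C1, which bears one hydrogen.

The change as drawn is `C[N@@+:2](c1cc(F)cc(F)c1)([CH2:3][C:9]#[CH:1])[O-:8]>>C[N:2](c1cc(F)cc(F)c1)[O:8][CH:1]=[C:9]=[CH2:3]`. As drawn, from left to right, this step is a [2,3] shift of propargylamine N-oxides to O-allenyl hydroxylamines.

Which bonds have to change? C1-O8 forms and C3-N2 breaks. In the same step C9-C3 rises to a double bond, and the triple bond C1-C9 becomes a double bond. In the product, O8 sits on C1 of an allene chain and remains bound to N2, which keeps its methyl group and its ring.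

What do the two reacting bonds look like at the transition state? The optimised structure has lengths of 2.65 Å for C1-O8 and 2.05 Å for C3-N2 at the transition state. C3-N2 starts from a C3-N2 distance of 1.54 Å at the reactant end of the path, and C1-O8 ends at a C1-O8 distance of 1.39 Å at the product end of the path.

Which of the two has moved further by this point? By bond order is meant the Wiberg bond order in the IAO basis, by charge the IAO charge, at B3LYP-D3(BJ)/def2-SVP. At the transition state, C3-N2 is further along than C1-O8. In numbers, C1-O8 has made 12% of its change in bond order at the transition state, and C3-N2 has made 51% of its change in bond order. On average the two forming and breaking bonds stand at 31% of their change in bond order.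

What has happened in the carbon chain meanwhile? The calculation has C9-C3 with a bond order of 1.29 and C1-C9 with a bond order of 2.66.

Where does this point lie between reactant and product? This is an early transition state.

What becomes of the formal negative charge on O8? The calculated values are -0.68 e on O8 at the reactant end of the path and -0.49 e on O8 at the transition state. The carbon that is losing its bond to nitrogen, C3, has -0.16 e on C3 at the reactant end of the path and -0.28 e on C3 at the transition state.

How high is the climb to the transition state? Unless something else is named, an energy here is a free energy (low modes after Grimme, 1 atm) at ωB97M-V/def2-TZVP on geometries from B3LYP-D3(BJ)/def2-SVP in the gas phase and a barrier is counted from the minimum at the reactant end of the path. For this step the calculation finds a barrier of 18.6 kcal/mol above the minimum at the reactant end of the path, in free energy (low modes after Grimme, 1 atm) at ωB97M-V/def2-TZVP//B3LYP-D3(BJ)/def2-SVP in the gas phase.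

Where does the step end? The path arrives at `C=C=CON(C)c1cc(F)cc(F)c1`, with a reaction energy of -21.2 kcal/mol between the minima at the two ends of the path, in free energy (low modes after Grimme, 1 atm) at ωB97M-V/def2-TZVP//B3LYP-D3(BJ)/def2-SVP in the gas phase.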